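What can be trusted before any calculation is the drawing. In `CCc1cccc([C:6]#[N+:5][S-:8])c1` the aryl ring with its ethyl group sits on C6, C6 is joined to N5, and N5 is joined to S8. N5 carries the formal positive charge and S8 the formal negative one. In `CO[CH:7]=[CH2:9]` the methoxy group sits on C7, and C9 is a bare methylene end.

That leaves two ways to bring the molecules together, and the only question at the fork is which atom meets which. On the substituted carbon at carbon path, C6-C7 and S8-C9 form. On the substituted carbon at sulfur path, C6-C9 and S8-C7 form. On both paths C7-C9 drops to a single bond, and C6-N5 goes from triple to double as drawn. The two products are `CCc1cccc([C:6]2=[N:5][S:8][CH2:9][C@@H:7]2OC)c1` and `CCc1cccc([C:6]2=[N:5][S:8][C@@H:7](OC)[CH2:9]2)c1`, in that order. Each keeps the methoxy group on C7, and they differ in whether C7 is bonded to C6 or to S8.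

The drawing alone gives no energies. What might be argued from the structures?

The forecaster reasoned that the occupied orbital of the alkene would pair with the vacant orbital of the aryl partner. It reasoned that C6 would carry the large coefficient in that vacant orbital, and that C9 would carry the large one in the occupied orbital. Matching large with large should join C6 to C9 and S8 to C7. The forecaster argued that the aryl group on C6 and the methoxy group on C7 would stand in each other's way at a transition state joining those two carbons. The forecaster expected that the substituted carbon at sulfur path would have the lower barrier. The forecaster guessed a value for the gap as well.

The level is ωB97M-V/def2-TZVP//B3LYP-D3(BJ)/def2-SVP in the gas phase and the energies are given in electronic energy, unless something else is named; a barrier is counted from the separated molecules. The blind forecast that the substituted carbon at sulfur path would have the lower barrier holds: the barrier in electronic energy above the separated molecules at ωB97M-V/def2-TZVP//B3LYP-D3(BJ)/def2-SVP in the gas phase on the substituted carbon at sulfur path, 9.5 kcal/mol, is lower than that on the substituted carbon at carbon path, 13.5 kcal/mol. On the size of the separation, the blind forecast of 4.0 kcal/mol for the gap by which the substituted carbon at sulfur path would lie below the other, both barriers taken in electronic energy above the separated molecules at ωB97M-V/def2-TZVP//B3LYP-D3(BJ)/def2-SVP in the gas phase, came out exactly right, which counts as a hit.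

Set side by side in the calculation, the barrier in electronic energy above the separated molecules at ωB97M-V/def2-TZVP//B3LYP-D3(BJ)/def2-SVP in the gas phase of the substituted carbon at sulfur path lies 4.0 kcal/mol below that of the substituted carbon at carbon path. On these barriers, the substituted carbon at sulfur path is favoured over the substituted carbon at carbon path, of the paths computed.

A sceptic asks next whether the order depends on the functional. Do the two barriers keep their order at the level used for the geometries? The barrier in electronic energy above the separated molecules at B3LYP-D3(BJ)/def2-SVP in the gas phase on the substituted carbon at sulfur path, 4.1 kcal/mol, is lower than that on the substituted carbon at carbon path, 8.3 kcal/mol.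

And what of the two ring closures as a whole, from start to product? The reaction energy in electronic energy between the separate, relaxed molecules of the two sides at ωB97M-V/def2-TZVP//B3LYP-D3(BJ)/def2-SVP in the gas phase on the substituted carbon at carbon path, -46.9 kcal/mol, is higher than that on the substituted carbon at sulfur path, -50.0 kcal/mol.

Energies say nothing yet about what the two saddle points look like. Charges are IAO charges and bond orders are Wiberg bond orders in the IAO basis, at B3LYP-D3(BJ)/def2-SVP. The transition state is early in both paths.

How far have the new bonds come? Bond by bond, C6-C7 has covered 34% of the way to its product bond order at the transition state of the substituted carbon at carbon path, and S8-C9 has covered 31% of the way to its product bond order. On the other path, C6-C9 has covered 30% of the way to its product bond order at the transition state of the substituted carbon at sulfur path, and S8-C7 has covered 18% of the way to its product bond order.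

Where does the charge sit at these two structures? At the aryl-bearing carbon, the charge on C6 at the transition state of the substituted carbon at sulfur path, 0.12 e, is more positive than that at the transition state of the substituted carbon at carbon path, 0.09 e. The alkene carbons of the substituted carbon at carbon path carry 0.04 e on C7 at the transition state of the substituted carbon at carbon path and -0.34 e on C9. Those of the substituted carbon at sulfur path carry 0.09 e on C7 at the transition state of the substituted carbon at sulfur path and -0.37 e on C9.

That leaves the sulfur end of the chain. The charge on S8 at the transition state of the substituted carbon at sulfur path, -0.07 e, is more negative than that at the transition state of the substituted carbon at carbon path, 0.04 e.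

Does the charge on S8 at the transition state go with the barrier in this pair?

In this pair the lower barrier in electronic energy above the separated molecules at ωB97M-V/def2-TZVP//B3LYP-D3(BJ)/def2-SVP in the gas phase goes with the more negative charge on S8 at the transition state.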